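In `N#CC[C:9]#[N+:4][S-:3].C1CC[C:8](=[O:1])C1>>N#CC[C:9]1=[N:4][S:3][O:1][C:8]12CCCC2`, the bonds to be made are C9-C8 and S3-O1, and no bond is drawn as breaking outright. The step drawn here, read from left to right, is a 1,3-dipolar cycloaddition of a nitrile sulfide to a carbonyl group. This way round is one of two ways in which these two partners could add; calculation alone does not settle which way such partners take in an experiment. The nitrile sulfide `N#CC[C:9]#[N+:4][S-:3]` is a short chain: a cyano group, a methylene carbon, then C9, triply bonded to N4. N4 carries the formal plus charge and is bonded to S3, which carries the formal minus charge. The partner is cyclopentanone, `[O:1]=[C:8]1CCCC1`, with C8 as its carbonyl carbon and O1 as its carbonyl oxygen; C8 stands in a five-membered ring of carbons, between two methylene carbons. C8-O1 drops to a single bond. C9-N4, triple in the nitrile sulfide, is drawn double in the product `N#CC[C:9]1=[N:4][S:3][O:1][C:8]12CCCC2`, and both formal charges are gone. The new ring is five-membered and runs C9, N4, S3, O1, C8. In the product, C8 has four single bonds and belongs to both five-membered rings, with O1, C9 and two methylene carbons as its neighbours. Every structure stays as optimised in the gas phase; a solvent model changes the energy alone; the barriers told here are electronic energies, all at B3LYP-D3(BJ)/def2-SVP; every barrier is taken from the separated molecules. This step has a barrier of 16.9 kcal/mol in the gas phase and one of 21.6 kcal/mol in a conductor-like polarizable continuum model of acetonitrile: a change of +4.7 kcal/mol. With 49 steps of this class counted, the barrier shifts by a median of +3.8 kcal/mol, in eight of ten steps by +2.1 kcal/mol to +5.4 kcal/mol; this step does not belong to those counted and lies within that span; this step carries the note above, and most steps with such a note were left out of such counts. Turning to a further step of this class, add 3.8 kcal/mol to the value in the gas phase, and the result estimates that step's barrier in the conductor-like model of acetonitrile, in most cases within 1.7 kcal/mol (so far does the span reach from its median); such a margin leaves the continuum model's own error aside. For the step at hand, 16.9 kcal/mol plus 3.8 kcal/mol gives 20.7 kcal/mol, while the conductor-like model of acetonitrile gives 21.6 kcal/mol; the gap, 0.9 kcal/mol, lies inside the margin; without the 3.8 kcal/mol of the rule the gap is 4.7 kcal/mol.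

How often such an estimate holds was counted on some computed cases of the class; for further cases it may hold less often.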